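`c1c(-[c:4]2[c:3]([NH:5][C:2](=[O:7])[C:6](C)(C)C)onc2-c2c(O)cc(O)c(Cl)c2)ccc(OC)c1`

A tert-butyl group sits on the carbonyl carbon C2, and the nitrogen N5 carries the hydrogen H5 and the isoxazole ring, joined through its carbon C3. Along that ring, C4 bears a methoxyphenyl group, and the carbon past it bears a chlorinated resorcinol ring. Here is the whole molecule: `c1c(-[c:4]2[c:3]([NH:5][C:2](=[O:7])[C:6](C)(C)C)onc2-c2c(O)cc(O)c(Cl)c2)ccc(OC)c1` The moving part is C2-N5, and no bond is made or broken. The motion is a turn about the bond from carbon to nitrogen of an N-aryl amide. The side of O7 is held by C3 at the outset and by H5 at the finish. OrbMol v2 (a neural network potential) produced both energies and geometries.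

A forecaster was given the drawing, the kind of step and a note on the starting form, and no number. The forecaster reasoned that C2-N5 was the partial double bond of a secondary amide, and that the barrier came mainly from turning the nitrogen lone pair out of conjugation with the carbonyl. The start looked like the usual favoured form, with the small hydrogen facing the tert-butyl group. The finish looked worse, with the isoxazole ring pressed against that tert-butyl group, the methoxyphenyl group on C4 adding to the strain, a helpful contact between O7 and the ring gone and the dipoles less well aligned, though the ring could twist away to relieve some of this. The barrier seemed likely to sit below that of a simple alkyl amide, as the electron-poor isoxazole competed for the lone pair and twisting eased the strain from the tert-butyl group. The crowded aryl neighbour was judged to hinder passage somewhat. At the transition state, the forecaster pictured conjugation lost and the nitrogen pyramidal, with C2-N5 stretched toward a single bond.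

The measure is gas-phase electronic energy, from the starting minimum. The path climbs to a saddle point 9.6 kcal/mol above the start. The path began from one starting conformer. The guess of 14.5 kcal/mol for the barrier proved 4.9 kcal/mol too high. Counted from the start, the final form is 1.8 kcal/mol higher, which leaves a return barrier of 7.8 kcal/mol. On end minus start the forecaster gave 5.0 kcal/mol, which is 3.2 kcal/mol too high.

Now follow the turn itself. At the outset the dihedral angle O7-C2-N5-H5 is about 170°, at the top 64°, at the finish about 10°. At the top the dihedral angle O7-C2-N5-C3 comes to -63°; it is about 5° at the outset and about 175° at the finish. At the top C3 and H5 straddle the carbonyl plane and lean toward O7. At the outset C2-N5 is 1.39 Å, at the top 1.47 Å, at the finish 1.40 Å. For the axis at the saddle point the guess stood at 1.44 Å, 0.03 Å too short. The sum of the three bond angles at N5 is 358° at the outset, about 340° at the top and 358° at the finish. Just one of the two paths over the top was calculated. C2-O7 comes to 1.20 Å at the top, against 1.21 Å at the outset and 1.21 Å at the finish, and C2-C6 comes to 1.51 Å at the top, against 1.53 Å at the outset and 1.53 Å at the finish. The group joined through C3-N5 turns as well: the twist about C3-N5 (zero when flat) reads about 35° at the top, against about 30° at the outset and about 60° at the finish. The group joined through C2-C6 turns as well. OrbMol v2 stands in for ωB97M-V in def2-TZVPD.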